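Study notes, one step to keep straight: `COc1cccc([C@H:5]2[CH2:9][C:4](=O)[CH2:8]2)c1>>COc1cccc([CH:5]=[CH2:8])c1.O=[C:4]=[CH2:9]`.

The forecaster thought at once that the two ring bonds due to break would differ electronically and that the ring would open unevenly.

As drawn, from left to right, this step is a [2+2] cycloreversion of a cyclobutanone to a ketene and an alkene.

Reading the drawing for myself: the ring is four-membered. Going round it, the atoms are C4, C9, C5 and C8. C4 carries the carbonyl oxygen, C5 carries the aryl ring with its methoxy group, and C9 and C8 are the two methylene carbons. C9-C5 and C8-C4 break. C4 and C9 end up in the ketene `C=C=O`, while C5 and C8 end up in the alkene `C=Cc1cccc(OC)c1`.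

C9-C5 was the bond the forecaster expected to stretch furthest. Charge separation along it should be carried by both ends. C5 should turn benzylic and cation-like, and C9 should turn enolate-like with its excess density spread onto the carbonyl oxygen. The methoxy group meta to C5 should add only a weak inductive effect, so the forecaster reasoned that the bare phenyl ring would supply the main help. The forecaster argued that C8-C4 would gain no such stabilisation and would trail. It concluded that C9-C5 would be stretched a long way at the transition state while C8-C4 would be lengthened only slightly.

For the height of the climb, the forecaster assumed that tearing a bonded four-membered ring into two separate pi systems would be very expensive. The benzylic help at C5 should take something off that cost. The forecaster also expected the step to be considerably uphill, with one bond largely gone while the other would be only beginning to lengthen. From these it inferred a central transition state and named a figure for the free energy barrier.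

Now the calculation, one bond at a time. The ring bond at the aryl carbon comes out with a C9-C5 distance of 1.57 Å at the reactant end of the path and a C9-C5 distance of 2.77 Å at the transition state. The forecast of 2.30 Å for C9-C5 is 0.47 Å shorter than the calculated value. The ring bond at the carbonyl carbon shows a C8-C4 distance of 1.53 Å at the reactant end of the path and a C8-C4 distance of 1.71 Å at the transition state. The forecast of 1.95 Å for C8-C4 is 0.24 Å longer than the calculated value.

Next, the bonding itself. Charges are IAO charges and bond orders are Wiberg bond orders in the IAO basis, at B3LYP-D3(BJ)/def2-SVP. The computed structure gives the two departing ring bonds a C9-C5 bond order of 0.20 at the transition state and a C8-C4 bond order of 0.66. The two bonds of the new pi systems carry a C9-C4 bond order of 1.46 and a C5-C8 bond order of 1.24. C9-C5 stands at 79% of its change in bond order, and C8-C4 stands at 31% of its change in bond order. On average the two breaking bonds stand at 55% of their change in bond order. At the transition state, C9-C5 is further along than C8-C4. As for where the structure sits, the blind forecast that the transition state would be central holds: the transition state is central.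

Then the energy. Energies are given in free energy (harmonic, 1 M) at PBE0-D3(BJ)/def2-TZVP//B3LYP-D3(BJ)/def2-SVP in the gas phase, unless something else is named, and a barrier is counted from the minimum at the reactant end of the path. Across the whole step the calculation puts a reaction energy of 17.6 kcal/mol in free energy (harmonic, 1 M) between the minima at the two ends of the path at PBE0-D3(BJ)/def2-TZVP//B3LYP-D3(BJ)/def2-SVP in the gas phase.

The medium gets a side check next. Going from the gas phase to a conductor-like polarizable continuum model of acetonitrile at B3LYP-D3(BJ)/def2-SVP, in electronic energy, lowers the barrier, counted from the reactant at its lowest located minimum, by 2.9 kcal/mol. Going from the gas phase to the SMD (solvation model based on density) continuum model of acetonitrile at B3LYP-D3(BJ)/def2-SVP, in electronic energy, lowers the barrier, counted from the reactant at its lowest located minimum, by 1.6 kcal/mol. Going from the gas phase to a conductor-like polarizable continuum model of toluene at B3LYP-D3(BJ)/def2-SVP, in electronic energy, lowers the barrier, counted from the reactant at its lowest located minimum, by 1.5 kcal/mol. Going from the gas phase to the SMD (solvation model based on density) continuum model of toluene at B3LYP-D3(BJ)/def2-SVP, in electronic energy, moves the barrier, counted from the reactant at its lowest located minimum, by 0.0 kcal/mol, which counts as about the same.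

Now the climb itself. On the geometries optimised at B3LYP-D3(BJ)/def2-SVP, the saddle point's and those of the minima on both sides, the barrier in free energy (harmonic, 1 M) above the minimum at the reactant end of the path in the gas phase comes to 39.4 kcal/mol at B3LYP-D3(BJ)/def2-SVP, 49.2 kcal/mol at M06-2X/6-31G(d), 46.3 kcal/mol at PBE0-D3(BJ)/def2-SVP, 51.4 kcal/mol at ωB97X-D/def2-SVP and 43.1 kcal/mol at PBE0-D3(BJ)/def2-TZVP. The blind forecast of 46.0 kcal/mol for the barrier in free energy (harmonic, 1 M) above the minimum at the reactant end of the path at PBE0-D3(BJ)/def2-TZVP//B3LYP-D3(BJ)/def2-SVP in the gas phase lies 2.9 kcal/mol over the calculated value.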